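The bonds to be made and broken are read from the drawn reaction, `O=[C:8]1OC2[CH:6]=[CH:2][CH:4]21>>O=[C:8]1OC2[CH:6]3[CH:2]1[CH:4]23`: C4-C6 forms, C2-C8 forms and C4-C8 breaks. What is called its class here: steps of two public data sets, computed anew, whose bonds form, break and change in order between the same elements and in the same pattern as this one's.

The reactant is a bicycle of two four-membered rings that share one carbon-carbon bond, the one joining C4 to an unlabelled ring carbon. One ring is all carbon: C4, C2, C6 and the unlabelled carbon, with a double bond between C2 and C6. The other is a cyclic ester: C4, the carbonyl carbon C8, the ring oxygen and that same unlabelled carbon. C2, C4 and C6 each carry one hydrogen; the unlabelled carbon carries one hydrogen and the ring oxygen. C8 bears the carbonyl oxygen and the ring oxygen, and its remaining bond in the reactant goes to C4. Hydrogens aside, the carbonyl oxygen is the one atom outside the rings.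

The ester carbon C8 changes its carbon partner: C4-C8 is lost, and C2-C8 is the new bond. C6-C2 drops to a single bond, and C4-C6 closes across the carbocycle. At the saddle point the reacting atoms C2, C4, C6 and C8 form a ring of four atoms.

The product has no carbon-carbon double bond. C2, C4 and C6 make up a three-membered ring, and C4, C6 and the unlabelled carbon make up a second one, the two sharing C4-C6. C2 now bears C8, and the ester lies in a five-membered ring. C2, C4 and C6 each still bear one hydrogen.

Both barriers are electronic energies in the gas phase, counted from the minimum at the reactant end of the path, on geometries from B3LYP-D3(BJ)/def2-SVP. From B3LYP/def2-SVP to B3LYP-D3(BJ)/def2-SVP this step's barrier goes from 73.4 kcal/mol to 73.6 kcal/mol: by +0.2 kcal/mol. Of its class 256 steps are computed alike: for them that move has a median of -0.5 kcal/mol, and eight of ten lie between -1.8 kcal/mol and +0.2 kcal/mol: this step lies at the upper edge of that span. A small median move, -0.5 kcal/mol: what counts on a next step of this class computed alike is the allowance, 1.3 kcal/mol around the barrier at B3LYP/def2-SVP with the median added: it held in eight of ten or more of these steps. On this step itself 73.4 kcal/mol with the median added gives 72.9 kcal/mol, 0.7 kcal/mol from the 73.6 kcal/mol at B3LYP-D3(BJ)/def2-SVP: within that allowance; taken as it is, the barrier at B3LYP/def2-SVP misses that at B3LYP-D3(BJ)/def2-SVP by 0.2 kcal/mol; this step is one of the 256 steps counted.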